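Two bonds have to be made in `CC(C)/[CH:3]=[S+:1]/[O-:7].Fc1cc(F)cc([C:4]#[CH:8])c1>>CC(C)[C@H:3]1[S:1][O:7][CH:8]=[C:4]1c1cc(F)cc(F)c1`, and you name them by their labels: C3-C4 and O7-C8. The step drawn here, read from left to right, is a 1,3-dipolar cycloaddition of a sulfine (a thiocarbonyl oxide) to an alkyne. This sulfine has two forms, and this step starts from the one with the larger group on carbon across from the oxygen; its barrier and reaction energy count from that form alone. What are the two molecules? The sulfine `CC(C)/[CH:3]=[S+:1]/[O-:7]` offers a chain of three atoms, C3, S1 and O7, with a formal positive charge on S1 and a formal negative charge on O7. C3 carries one hydrogen and an isopropyl group. The alkyne `[CH:8]#[C:4]c1cc(F)cc(F)c1` offers C4 and C8: C8 is its terminal carbon and carries one hydrogen, and C4 carries a phenyl ring with two fluorine atoms, both meta to the ring carbon that bears C4. Which end meets which? C3, the carbon end of the sulfine, bonds to C4, the alkyne carbon with the phenyl ring, and O7 bonds to C8, the alkyne carbon with the hydrogen. At the saddle point the reacting atoms form a ring of five atoms. What do you find in the product `CC(C)[C@H:3]1[S:1][O:7][CH:8]=[C:4]1c1cc(F)cc(F)c1`? You find a five-membered ring of C3, S1, O7, C8 and C4, neutral as drawn, with the two formal charges gone. C3-S1 drops to a single bond. C4-C8, a triple bond in the alkyne, is a double bond in the product. C3 now has four different neighbours, and the product is drawn with a defined configuration at that carbon. Barriers are heights above the separated molecules; all barriers rest on electronic energies from B3LYP-D3(BJ)/def2-SVP; nothing was optimised in a solvent model: the gas-phase geometries are kept, and the energy in such a model is computed on them as they are. The barrier of this step is 8.9 kcal/mol in the gas phase, 10.7 kcal/mol in a conductor-like polarizable continuum model of toluene: a change of +1.8 kcal/mol. Among the steps counted for the class, 695 in all, the shift of the barrier has +1.7 kcal/mol as its median and +0.9 kcal/mol to +2.3 kcal/mol as the span of eight in ten; this step is one of the counted; it lies within that span. Where a further step of this class comes in, the barrier in the gas phase plus 1.7 kcal/mol serves as the estimate of the one in the conductor-like model of toluene; that estimate has a margin of 0.8 kcal/mol, the span's greatest distance from the median; the margin speaks of the shift alone and leaves open whether the continuum model is right. Worked through for this step, 8.9 kcal/mol plus 1.7 kcal/mol equals 10.6 kcal/mol; the calculation in the conductor-like model of toluene gives 10.7 kcal/mol; the two lie 0.1 kcal/mol apart, inside the margin; without the 1.7 kcal/mol of the rule the gap is 1.8 kcal/mol. Oxidised sulfur needs a larger basis than def2-SVP. On the same geometries the more reliable ωB97M-V/def2-TZVP gives this step a gas-phase barrier of 20.3 kcal/mol.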